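`O=[N+]([O-])c1cccc(-c2cc[n:8][c:6]([N:5]=[N+:9]=[N-:7])c2)c1`

How high is the barrier of this step, and how much does the number differ from one level of theory to another?

Let us begin with the drawing. A six-membered ring with one nitrogen, N8, carries an azide group on C6, the carbon right next to N8. Across the ring from N8 stands a phenyl group with a nitro group on it. The step as drawn is `O=[N+]([O-])c1cccc(-c2cc[n:8][c:6]([N:5]=[N+:9]=[N-:7])c2)c1>>O=[N+]([O-])c1cccc(-c2cc[n:8]3[n:7][n:9][n:5][c:6]3c2)c1`. The azide chain runs N5, N9, N7, with N5 bonded to C6 and N7 at the open end. On the right-hand side N7 is bonded to N8: the N8-N7 bond forms. The product has a five-membered ring of four nitrogens and one carbon, fused to the six-membered ring, and the nitrophenyl group is the same on both sides. The step drawn here, read from left to right, is an azide-tetrazole ring closure.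

Two questions are open. How high is the saddle point between these structures? And how far do the numbers differ when the same geometries are taken to other levels?

For everything below, the level is B3LYP-D3(BJ)/def2-SVP in the gas phase and the energies are given in electronic energy, unless something else is named; a barrier is counted from the reactant at its lowest located minimum. That level is also where the geometries come from: the saddle point and the minima on both sides were optimised there, and each other level named below is a single point on those geometries.

The calculation places the step at a 20.8 kcal/mol barrier in electronic energy above the reactant at its lowest located minimum at B3LYP-D3(BJ)/def2-SVP in the gas phase. Now the single points, one functional after another. The first of them yields an 18.7 kcal/mol barrier in electronic energy above the reactant at its lowest located minimum at B3LYP/6-31G(d)//B3LYP-D3(BJ)/def2-SVP in the gas phase. Next in line stands a 21.5 kcal/mol barrier in electronic energy above the reactant at its lowest located minimum at B3LYP/def2-SVP//B3LYP-D3(BJ)/def2-SVP in the gas phase. The third comes to a 21.4 kcal/mol barrier in electronic energy above the reactant at its lowest located minimum at M06-2X/6-31G(d)//B3LYP-D3(BJ)/def2-SVP in the gas phase, and the fourth to a 21.0 kcal/mol barrier in electronic energy above the reactant at its lowest located minimum at PBE0-D3(BJ)/def2-SVP//B3LYP-D3(BJ)/def2-SVP in the gas phase.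

What of the two ends of the step, product against reactant? The optimised structures have a 1.8 kcal/mol reaction energy in electronic energy between the separate, relaxed molecules of the two sides at B3LYP-D3(BJ)/def2-SVP in the gas phase. The single points, in the same order, bring a -0.7 kcal/mol reaction energy in electronic energy between the separate, relaxed molecules of the two sides at B3LYP/6-31G(d)//B3LYP-D3(BJ)/def2-SVP in the gas phase and a 2.6 kcal/mol reaction energy in electronic energy between the separate, relaxed molecules of the two sides at B3LYP/def2-SVP//B3LYP-D3(BJ)/def2-SVP in the gas phase. The remaining two are a -4.3 kcal/mol reaction energy in electronic energy between the separate, relaxed molecules of the two sides at M06-2X/6-31G(d)//B3LYP-D3(BJ)/def2-SVP in the gas phase and a -2.5 kcal/mol reaction energy in electronic energy between the separate, relaxed molecules of the two sides at PBE0-D3(BJ)/def2-SVP//B3LYP-D3(BJ)/def2-SVP in the gas phase.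

Now set each barrier beside that of the geometry's own level, keeping the same order. For the first, going from B3LYP-D3(BJ)/def2-SVP to B3LYP/6-31G(d)//B3LYP-D3(BJ)/def2-SVP, in electronic energy in the gas phase, lowers the barrier, counted from the reactant at its lowest located minimum, by 2.1 kcal/mol. For the second, going from B3LYP-D3(BJ)/def2-SVP to B3LYP/def2-SVP//B3LYP-D3(BJ)/def2-SVP, in electronic energy in the gas phase, moves the barrier, counted from the reactant at its lowest located minimum, by 0.6 kcal/mol, which counts as about the same. For the third, going from B3LYP-D3(BJ)/def2-SVP to M06-2X/6-31G(d)//B3LYP-D3(BJ)/def2-SVP, in electronic energy in the gas phase, moves the barrier, counted from the reactant at its lowest located minimum, by 0.6 kcal/mol, which counts as about the same. For the fourth, going from B3LYP-D3(BJ)/def2-SVP to PBE0-D3(BJ)/def2-SVP//B3LYP-D3(BJ)/def2-SVP, in electronic energy in the gas phase, moves the barrier, counted from the reactant at its lowest located minimum, by 0.2 kcal/mol, which counts as about the same.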